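Question: for methanol `C[OH:7]` and the unsaturated imine `[H]/N=[CH:5]\[CH:2]=C` giving `[H]/N=[CH:5]\[O:7]C` and ethylene `C=[CH2:2]`, how high is the barrier, how long are H7-C2 and C5-C2 at the saddle point, and where between the two sides does the saddle point stand?

The forecaster thought at once of a group exchange among four atoms. It reasoned that four bonds changing within so small a ring should make an awkward arrangement. The forecaster argued that the imine nitrogen would make C5 open to attack by a lone pair of O7. It thought that this help would be limited, since C2 would offer the arriving hydrogen no good acceptor orbital. The forecaster concluded that an exchange of this kind between neutral closed-shell partners should be costly, and it expected the imine to take only a small part of that cost away.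

On the geometry, the forecaster reasoned that C5-C2 should be stretched at the transition state, since O7 would have to bond to C5 while, it mistakenly thought, the double bond of the ethylene would begin to develop (that double bond is already there in the vinyl group of the starting imine). It pictured H7 in transit between O7 and C2, and it expected the contact to C2 to be closer to a made bond than to a mere approach. The forecaster judged that the breaking and the forming bonds would stand at similar stages and that the overall energy change should be small. It concluded that the transition state would be central.

The drawn structures give the bookkeeping. In the reactants H7 sits on O7, and C5 is joined to C2. In the products O7 is bonded to C5 and the former H7 to C2. Thus H7-C2 forms, O7-C5 forms, O7-H7 breaks and C5-C2 breaks, and the four reacting atoms make up a ring of four at the saddle point.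

The saddle point and the energies are the RGD1 data set's: electronic energies at B3LYP-D3/TZVP in the gas phase, each side as the set optimised it, each molecule on its own. The set assigned the saddle point to this reaction with a trained classifier and reports no path followed from it at a DFT level. Bond orders (Wiberg, IAO basis) and IAO charges are ours, at B3LYP-D3(BJ)/def2-SVP on the set's geometries.

For the geometry of the ring the calculation gives lengths of 1.29 Å for H7-C2 and 1.83 Å for O7-C5 and 1.31 Å for O7-H7 and 1.91 Å for C5-C2 at the transition state. On the two forming bonds: the bond order of H7-C2 at the transition state, 0.47, and that of O7-C5, 0.47, are about the same. On the two breaking bonds: the bond order of C5-C2 at the transition state, 0.48, is larger than that of O7-H7, 0.33. For the ring as a whole: on average the four forming and breaking bonds stand at 53% of their change in bond order at the transition state. The calculation also gives a synchronicity of 0.92 at the transition state.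

Now the energies. The calculation gives a barrier above the separate reactants that comes to 76.0 kcal/mol. Between the two sides it gives a reaction energy of -1.1 kcal/mol. For the back reaction it gives a 77.1 kcal/mol reverse barrier above the separate products.

The verdicts, item by item. On the bond from hydrogen to carbon: the blind forecast of 1.40 Å for H7-C2 at the transition state came out 0.11 Å too long, which counts as a hit. On the carbon-carbon bond: the forecast of 2.00 Å for C5-C2 came out 0.09 Å too long, which counts as a hit. On the position of the saddle point: the blind forecast that the transition state would be central holds: this is a central transition state. On the height: the blind forecast of 48.0 kcal/mol for the barrier came out 28.0 kcal/mol too low.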